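The first thing the forecaster thought on seeing `COC(=O)c1ccc([C@H:9]2[CH:8]=[CH:7][CH2:2][C:5](=O)[O:4]2)cc1>>COC(=O)c1ccc(/[CH:9]=[CH:8]\[CH:7]=[CH2:2])cc1.O=[C:5]=[O:4]` was that the ring should come apart in a single cycle of moving electrons, with no intermediate on the way. The step drawn here, read from left to right, is a retro-hetero-Diels-Alder loss of carbon dioxide from a 3,6-dihydro-2-pyranone to a diene.

What do the drawn structures demand? The reactant holds a six-membered ring. Going round that ring one meets C9, C8, C7, C2, C5 and O4. C9 carries the aryl ring, and the para position of that aryl ring holds the methyl ester group. Two bonds break, C2-C5 and C9-O4. C2-C7 and C8-C9 each rise to a double bond, O4-C5 rises to a double bond, and C7-C8 drops to a single bond. The two products are carbon dioxide and a diene that keeps the aryl ring on C9.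

What should the step cost? The forecaster reasoned that the cost would lie in stretching the two sigma bonds far enough for the new pi system to take over. It argued that such a loss of carbon dioxide would need strong heating, and that the barrier should be placed to match.

What should the two breaking bonds look like at the transition state? The forecaster expected positive character at C9 to spread into the arene as C9-O4 lengthened. It expected the leaving carboxylate fragment to take the matching negative character. It assumed that the para ester group would oppose this only slightly. The forecaster concluded that C9-O4 should be somewhat shorter than C2-C5, and that both should stretch past a normal single bond. Neither bond should be fully broken there.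

Where on the path should the saddle point sit? The forecaster judged that stretched bonds next to a diene not yet planar should mean a central transition state.

How much energy separates the two sides, and how high is the pass between them? Energies are given in electronic energy at ωB97M-V/def2-TZVP//B3LYP-D3(BJ)/def2-SVP in the gas phase, unless something else is named, and a barrier is counted from the reactant at its lowest located minimum. The step itself carries a reaction energy in electronic energy between the separate, relaxed molecules of the two sides at ωB97M-V/def2-TZVP//B3LYP-D3(BJ)/def2-SVP in the gas phase that comes to 0.4 kcal/mol. The climb to the saddle point comes out as a 45.5 kcal/mol barrier in electronic energy above the reactant at its lowest located minimum at ωB97M-V/def2-TZVP//B3LYP-D3(BJ)/def2-SVP in the gas phase. The blind forecast of 37.0 kcal/mol for the barrier in electronic energy above the reactant at its lowest located minimum at ωB97M-V/def2-TZVP//B3LYP-D3(BJ)/def2-SVP in the gas phase came out 8.5 kcal/mol too low.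

What do the two breaking bonds measure in the optimised structures? The calculation sets a C2-C5 distance of 1.52 Å at the reactant end of the path against a C2-C5 distance of 1.78 Å at the transition state. The forecast of 2.22 Å for C2-C5 came out 0.44 Å too long. For the other breaking bond the path has a C9-O4 distance of 1.44 Å at the reactant end of the path and a C9-O4 distance of 2.25 Å at the transition state. The forecast of 2.10 Å for C9-O4 came out 0.15 Å too short, which counts as a hit.

And what does the saddle point look like in its electrons? By bond order is meant the Wiberg bond order in the IAO basis, by charge the IAO charge, at B3LYP-D3(BJ)/def2-SVP. The breaking bonds show a C2-C5 bond order of 0.61 at the transition state and a C9-O4 bond order of 0.23. Further links of the ring stand at a C2-C7 bond order of 1.29, a C8-C9 bond order of 1.41 and an O4-C5 bond order of 1.52. The remaining link shows a C7-C8 bond order of 1.46. C2-C5 has made 37% of its change in bond order, and C9-O4 has made 75% of its change in bond order. The two breaking bonds have made 56% of their change in bond order on average, with a synchronicity of 0.66 at the transition state. The blind forecast that the transition state would be central holds: the saddle point is central.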